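`CCC[C:6]#[N+:5][S-:1].C[C:9](C)=[CH2:3]>>CCC[C:6]1=[N:5][S:1][C:9](C)(C)[CH2:3]1`

`CCC[C:6]#[N+:5][S-:1].C[C:9](CC#N)=[CH2:3]>>CCC[C:6]1=[N:5][S:1][C@@:9](C)(CC#N)[CH2:3]1`

The two reactions drawn here belong to one class: read from left to right, each is a 1,3-dipolar cycloaddition of a nitrile sulfide to an alkene.

The single change between the two structures stands on C9 of the alkene: the methyl member has a methyl group there, and the cyanomethyl member has a cyanomethyl group in its place, a methylene carbon that bears the cyano group. Beside this position, C9 bears a methyl group in each member, and C3 is a terminal methylene carbon doubly bonded to C9. The changed group is attached directly to C9, an atom that takes on a new bond, and the cyano carbon lies two bonds from C9. The other partner is the same nitrile sulfide in each member: a propyl chain on C6, a triple bond from C6 to N5, a formal positive charge on N5 and a formal negative charge on S1. In each member two bonds form, C6-C3 and S1-C9. C3-C9 drops to a single bond, and C6-N5, triple as drawn, stands double in the product. Each product is a neutral five-membered ring holding one sulfur and one nitrogen atom. In the methyl member's product C9 bears two methyl groups; in the cyanomethyl member's product it bears one methyl and one cyanomethyl group and is drawn as a stereocentre of one configuration.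

Gaps of 1.0 kcal/mol or less are left uncalled; the numbers compared are barriers at B3LYP-D3(BJ)/def2-SVP in the gas phase; one set of geometries, from B3LYP-D3(BJ)/def2-SVP, serves both kinds of energy, and the harmonic frequencies come from there too; for either member a barrier is the height above the separated molecules; for the free energies every molecule counts as an ideal gas at 1 atm and 298.15 K; the free energy, unlike the electronic energy, counts that two separate molecules give up free motion to reach one saddle point.

In electronic energy one finds a barrier of 6.0 kcal/mol for the methyl member and of 3.0 kcal/mol for the cyanomethyl member: the two lie 3.0 kcal/mol apart, and the cyanomethyl member has the lower barrier.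

In free energy, the methyl member has a barrier of 18.7 kcal/mol and the cyanomethyl member one of 17.2 kcal/mol: the two lie 1.5 kcal/mol apart, and the cyanomethyl member has the lower barrier.

From electronic energy to free energy the methyl member's barrier moves by +12.7 kcal/mol and the cyanomethyl member's by +14.2 kcal/mol: the gap (the cyanomethyl member's barrier less the methyl member's) goes from -3.0 kcal/mol to -1.5 kcal/mol and so moves by 1.5 kcal/mol.

Across 522 counted pairs of 364 reactions in this class, a barrier's move has a median size of 13.0 kcal/mol, a gap's move one of 0.5 kcal/mol, and eight of ten gaps move by no more than 1.0 kcal/mol; 284 of the pairs have a gap that is called in electronic energy: in free energy the order is kept in 229 of these, turned round in 1 and too close to call in 54; the count takes in this pair too.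

Turning to a further pair of the class, the gap in electronic energy carries over to free energy as it is, within 1.0 kcal/mol in eight cases of ten; the barriers themselves move at least twice as far: 13.0 kcal/mol in the median against 0.5 kcal/mol; these numbers leave aside how near the harmonic treatment comes to the truth.

Worked on this pair: a move of 1.5 kcal/mol, beyond the allowance of 1.0 kcal/mol; the pair's order holds: the cyanomethyl member has the lower barrier in electronic energy and in free energy.

How often such an estimate holds was counted on some computed cases of the class; for further cases it may hold less often.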